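`CC(=O)[N-:5]/[N+:2](C)=[N:6]/C.C[Se][CH:3]=[CH2:4]`

Notes on this step, groups on the reacting atoms to begin with. One molecule is a chain of three nitrogens. The end atom N5 carries the acetyl group and a formal negative charge, the central N2 carries a methyl group and a formal positive charge, and the other end atom N6 carries a methyl group and is doubly bonded to N2. The other molecule is an alkene. C3 carries one hydrogen and the methylselanyl group, and C4 is the bare methylene end.

Drawn out, the reaction is `CC(=O)[N-:5]/[N+:2](C)=[N:6]/C.C[Se][CH:3]=[CH2:4]>>C[Se][C@@H:3]1[N:5](C(C)=O)[N:2](C)[N:6](C)[CH2:4]1`.

Which nitrogen ends up on which carbon? Reading the product, N5 is bonded to C3 and N6 is bonded to C4. That puts the acetyl-bearing nitrogen on the selenium-bearing carbon, and the methyl-bearing end nitrogen on the methylene carbon. So N5-C3 and N6-C4 are the new bonds: two bonds form, and both molecules keep all their atoms. N6-N2 drops to a single bond, and C4-C3 drops to a single bond. N2 takes no new bond and stays joined to N5, N6 and its methyl group. The formal charges on N5 and N2 are gone in the product. The product as drawn has a five-membered ring of three nitrogens and two carbons, with three nitrogens in a row. The acetyl group stays on N5, and the selenium group stays on C3, which now has hydrogen, selenium, N5 and C4 around it. The saddle point for this step has the exo shape.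

Energies are electronic, at B3LYP-D3(BJ)/def2-SVP; the barrier is counted from the complex of the two partners; each number in a solvent rests on single points at the gas-phase geometries and is set against the gas phase; 0.5 kcal/mol or less counts as about the same.

The calculation finds a barrier of 16.2 kcal/mol in the gas phase.

With the conductor-like model, acetonitrile raises the barrier by 1.6 kcal/mol; toluene raises it by 1.0 kcal/mol.

With SMD, acetonitrile raises the barrier by 1.5 kcal/mol; toluene raises it by 0.4 kcal/mol: the second counts as about the same as in the gas phase.

For toluene SMD leaves the barrier 0.6 kcal/mol below the conductor-like model's, the larger of the two gaps between the models.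

The charges are IAO charges.

As drawn, the labelled atoms are the chain nitrogens N5, N2 and N6 and the alkene carbons C3 and C4; at them N6-C4 and N5-C3 form, while N6-N2 and C4-C3 drop to single bonds.

At the transition state the labelled atoms bear 0.30 e less charge, signs aside, than at the reactant end of the path.

Of every 100 steps computed alike whose labelled atoms bear over 0.10 e less charge, signs aside, at the transition state, acetonitrile in the conductor-like model lowers the barrier in 31, leaves it about the same in 35 and raises it in 34: this step is one of the 34 with the higher barrier; in SMD acetonitrile raises this step's barrier.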